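In `[Br:8][C:1][Br:2].O=C1CCC[CH:6]=[CH:4]1>>O=C1CCC[C@@H:6]2[C@:1]([Br:8])([Br:2])[C@H:4]12`, the bonds to be made are C1-C4 and C1-C6, and the double bond C4-C6 drops to a single bond; no pair of atoms bonded on the left is parted on the right. The step drawn here, read from left to right, is an addition of a singlet carbene to an alkene (cyclopropanation). The carbene `[Br:8][C:1][Br:2]` is a neutral species whose carbon, C1, carries two bromine atoms, Br8 and Br2, and no hydrogen; on the left, C1 has just these two bonds. The alkene `O=C1[CH:4]=[CH:6]CCC1` is a cyclohexenone, a six-membered carbocycle that holds one ketone group and one carbon-carbon double bond. C4 is bonded directly to the carbonyl carbon, C6 is bonded to a methylene group of the ring, and each of these two atoms bears one hydrogen. The product `O=C1CCC[C@H]2[C@@H]1C2(Br)Br` is a bicyclic ketone in which a three-membered ring is fused to a six-membered ring. The cyclopropane ring consists of C1, C4 and C6, and it shares the edge between C4 and C6 with the carbocycle. On the right, C1 has four bonds, to Br8, Br2, C4 and C6. The two levels differ in how the energy is computed, not in the structures: the geometries are those of B3LYP-D3(BJ)/def2-SVP; by reaction energy is meant the difference between the separate, relaxed molecules of the two sides; electronic energies in the gas phase are used throughout. For this step the calculation gives a reaction energy of -58.8 kcal/mol at B3LYP/def2-SVP and of -67.0 kcal/mol at B3LYP-D3(BJ)/def2-SVP; that is a shift of -8.2 kcal/mol. Within the class, over 134 counted steps, shifts run from -7.1 kcal/mol to -3.4 kcal/mol in eight cases of ten, with a median of -4.2 kcal/mol; this step, one of those counted, lies under that span. With a further step of this class in hand, take 4.2 kcal/mol off the value at B3LYP/def2-SVP, and the result estimates that step's reaction energy at B3LYP-D3(BJ)/def2-SVP, give or take 2.9 kcal/mol, as far as that span reaches from the median; that margin is on the change of level alone. This step by the rule: -58.8 kcal/mol less 4.2 kcal/mol comes to -63.0 kcal/mol, where B3LYP-D3(BJ)/def2-SVP gives -67.0 kcal/mol; the difference, 4.0 kcal/mol, is outside the margin.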